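`C[N+:8]([C-:7](F)[CH:3]=[CH2:5])=[CH2:4]>>C[N:8]1[C:7](F)=[CH:3][CH2:5][CH2:4]1`

`C[N+:8]([C-:7](Cl)[CH:3]=[CH2:5])=[CH2:4]>>C[N:8]1[C:7](Cl)=[CH:3][CH2:5][CH2:4]1`

Taken from left to right as drawn, each of the two reactions is a 1,5-electrocyclisation of a C-vinyl azomethine ylide.

The fluoro member and the chloro member share one skeleton and one set of bond changes, so one description covers both. The left-hand side is an open chain: N8 carries a methyl group, a double bond to the methylene carbon C4 and a single bond to C7, and C7 carries a vinyl group made of C3 and C5. N8 has the formal positive charge and C7 the formal negative one. The right-hand side is a neutral five-membered ring. The new bond is C4-C5, and it closes that ring. N8-C4 drops to a single bond, C3-C5 drops to a single bond, and C7-C3 rises to a double bond. The one changed group is the halogen on C7: fluorine in the fluoro member, chlorine in the chloro member. On the left-hand side it sits on the carbanion carbon, on the right-hand side on the ring carbon bonded to N8, and on both sides that atom is an end of C7-C3. C7 is an end of neither C4-C5 nor N8-C4.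

Reaction energies are ranked with their signs, the more negative being the lower, and not ranked at 1.0 kcal/mol or less apart; the same structures, those optimised at B3LYP-D3(BJ)/def2-SVP, are used at both levels; a reaction energy is, for both members, the difference between the reactant and the product, each at its lowest located minimum, left-hand side subtracted from right-hand side; gas phase and electronic energy are common to the four reaction energies.

The fluoro member has a reaction energy of -39.3 kcal/mol at B3LYP/def2-SVP, the chloro member one of -37.4 kcal/mol: the fluoro member is lower in reaction energy by 1.9 kcal/mol.

Taken at B3LYP-D3(BJ)/def2-SVP, the reaction energy is -39.8 kcal/mol in the fluoro member's case and -37.5 kcal/mol in the chloro member's: a difference of 2.3 kcal/mol, and the fluoro member lies lower.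

The difference, the chloro member's reaction energy less the fluoro member's, is what a formal exchange would cost or give: the chloro member's reaction forwards together with the fluoro member's backwards.

On going from B3LYP/def2-SVP to B3LYP-D3(BJ)/def2-SVP the reaction energy of the fluoro member shifts by -0.5 kcal/mol, the one of the chloro member by -0.1 kcal/mol; the difference between the two changes by 0.4 kcal/mol, from +1.9 kcal/mol to +2.3 kcal/mol.

For 154 counted pairs from 112 reactions of the class, 0.2 kcal/mol is the median size of a difference's change, 0.6 kcal/mol that of a reaction energy's shift; in eight pairs out of ten the change is 0.8 kcal/mol or less; a lower member can be named at B3LYP/def2-SVP in 129 pairs: at B3LYP-D3(BJ)/def2-SVP the same member is lower in 126, the other in none, and the call is too close in 3; this pair was itself counted for the class.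

If a further pair from the class is to be judged, the difference at B3LYP/def2-SVP is kept as the estimate at B3LYP-D3(BJ)/def2-SVP, with 0.8 kcal/mol either way covering eight cases out of ten; of the 129 ranked pairs the ranking survives in 126; a difference changes by 0.2 kcal/mol in the median, a reaction energy on its own shifts by 0.6 kcal/mol: at least twice as much; agreement between the two settings is counted; the accuracy of either level is a separate matter.

Carried over unchanged, this pair's difference would be off by 0.4 kcal/mol, within the 0.8 kcal/mol allowed; and the fluoro member keeps the lower reaction energy from B3LYP/def2-SVP to B3LYP-D3(BJ)/def2-SVP.

How often such an estimate holds was counted on some computed cases of the class; for further cases it may hold less often.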